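`C/[CH:9]=[O+:3]\[O-:4].CCO[CH:6]=[O:8]`

Let us put the bonds on the board. Two bonds have to be made: C9-O8 forms, and O4-C6 forms. Nothing is broken outright. In the drawn structures C9-O3 drops to a single bond, and O8-C6 drops to a single bond as well.

Now the molecules. One partner is `C/[CH:9]=[O+:3]\[O-:4]`: a methyl-bearing carbon C9, doubly bonded to O3, which carries the formal positive charge, and O3 is bonded to O4, which carries the formal negative charge. The other partner is the formate ester `CCO[CH:6]=[O:8]`, with C6 doubly bonded to O8 and carrying the ethoxy group. The product is `CCO[C@H:6]1[O:4][O:3][C@H:9](C)[O:8]1`. We trace its ring: C6, O4, O3, C9, O8 and back to C6, so five atoms, three of them oxygen, with the ethoxy group on C6 and the methyl group on C9. At the transition state the reacting atoms form a ring of five as well.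

What do we want to know? Where on the path does the transition state lie? How far have the two new bonds come there? Does the path have one stage or several? And how high is the barrier?

Two conventions, then we walk. For the bonds, by bond order is meant the Wiberg bond order in the IAO basis. For the energies, energies are given in electronic energy at B3LYP-D3(BJ)/def2-SVP in the gas phase, unless something else is named, and a barrier is counted from the complex of the two partners.

We start on the reactant side and look at the two gaps, from C9 across to O8 and from O4 across to C6. The calculation finds that at 23% of the stretch of the path in which the bonds change the electronic energy at B3LYP-D3(BJ)/def2-SVP in the gas phase is 5.6 kcal/mol above the complex of the two partners, with C9-O8 at 2.22 Å (bond order 0.13), O4-C6 at 2.27 Å (0.17).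

Next we look for the top. According to the computed path, the transition state lies at 40% of the stretch of the path in which the bonds change. For the two closing gaps at that place, O4-C6 and C9-O8 are about equally far along at the transition state. And as to its character, judged by how far the bond changes have come, the transition state is early.

Is there any resting place on the way across? In the calculation, the path has a single stage.

We go on past the top and look at the same two contacts again, now on the product side, where the ring is closing. Here at 74% of the stretch of the path in which the bonds change the electronic energy at B3LYP-D3(BJ)/def2-SVP in the gas phase is 5.7 kcal/mol below the complex of the two partners, with C9-O8 at 1.66 Å (bond order 0.70), O4-C6 at 1.80 Å (0.61).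

That leaves the height of the climb. The path's own top corresponds to a barrier of 7.2 kcal/mol in electronic energy above the complex of the two partners at B3LYP-D3(BJ)/def2-SVP in the gas phase. Recomputing the energy on the same geometries yields a barrier of 7.5 kcal/mol in electronic energy above the complex of the two partners at ωB97M-V/def2-TZVP//B3LYP-D3(BJ)/def2-SVP in the gas phase.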